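`Clc1cccc([C:4]2=[CH:1][CH2:7][CH:9]=[CH:6][CH2:8]2)c1`

H7-H8 has to form, H7-C7 has to break and C8-H8 has to break, as the labelled reaction has them: `Clc1cccc([C:4]2=[CH:1][CH2:7][CH:9]=[CH:6][CH2:8]2)c1>>Clc1cccc(-[c:4]2[cH:1][cH:7][cH:9][cH:6][cH:8]2)c1.[H][H]`. As drawn, from left to right, this step is a loss of dihydrogen from a cyclohexa-1,4-diene to an arene.

The reactant is built on a six-membered carbon ring with the atoms in the sequence C4, C1, C7, C9, C6, C8, and the ring closes from C8 to C4. Two double bonds are drawn in it, C1-C4 and C6-C9. The two remaining ring atoms, C7 and C8, are methylene carbons, and they lie opposite each other across the ring. C7 is joined to C1 and C9; C8 is joined to C4 and C6. Each methylene carbon bears two hydrogens, and one of each pair is named here after its carbon: H7 on C7, H8 on C8. C1, C9 and C6 each bear one hydrogen. C4 bears none; its substituent is a chlorophenyl group, with the chlorine meta to the bond that ties this aryl ring to C4. C8 is thus the neighbour of the substituted carbon C4, and C7 is the neighbour of C1, the other end of that double bond.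

H7-C7 breaks, C8-H8 breaks and H7-H8 forms, and the two hydrogens leave as the second product, dihydrogen, `[H][H]`. No bond of the chlorophenyl group changes. C7-C1, C7-C9, C4-C8 and C8-C6, single bonds in the reactant, gain double-bond character, and C1-C4 and C6-C9 become ring bonds of the new arene. The product `Clc1cccc(-[c:4]2[cH:1][cH:7][cH:9][cH:6][cH:8]2)c1` has that arene ring in place of the diene ring, with one hydrogen each on C7 and C8 and the chlorophenyl group on C4.

Barriers from the reactant at its lowest located minimum, in electronic energy, in the gas phase, on geometries optimised at B3LYP-D3(BJ)/def2-SVP. This step's barrier is 48.5 kcal/mol at B3LYP/def2-SVP and 46.3 kcal/mol at B3LYP-D3(BJ)/def2-SVP: it moves by -2.2 kcal/mol. Among the 73 steps of its class computed alike the median move is -2.3 kcal/mol; between -2.5 kcal/mol and -1.8 kcal/mol lie eight of ten: this step lies inside that span. In eight of ten or more of these steps the class's median, added to the barrier at B3LYP/def2-SVP, gave the barrier at B3LYP-D3(BJ)/def2-SVP to within 0.5 kcal/mol: on a next step of the class computed alike allow for that much. Held against this step: the sum, 46.2 kcal/mol, lies 0.1 kcal/mol from the barrier at B3LYP-D3(BJ)/def2-SVP, 46.3 kcal/mol: inside the allowance.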